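The bonds to be made in `[F:9][C:2][F:1].Fc1ccc([C:6]#[C:3]c2ccccc2)cc1>>Fc1ccc([C:6]2=[C:3](c3ccccc3)[C@@:2]2([F:9])[F:1])cc1` are C2-C6 and C2-C3, and both end at the same carbon, C2. As drawn, from left to right, this step is an addition of a singlet carbene to an alkyne (a cyclopropene forms). No bond drawn on the left is gone on the right; the one loss is in bond order, with C6-C3 drawn as a triple bond in the alkyne and as a double bond in the product. The left side holds two separate molecules. One, `[F:9][C:2][F:1]`, is a carbene whose carbon, C2, bears the two fluorine atoms F9 and F1 and no other substituent. The other, `Fc1ccc([C:6]#[C:3]c2ccccc2)cc1`, is an alkyne whose two triply bonded carbons are C6 and C3. C6 bears a benzene ring with a fluorine atom para to the alkyne, and C3 bears an unsubstituted phenyl ring. The two aryl groups differ by that ring fluorine alone. The right side holds one molecule, `Fc1ccc([C:6]2=[C:3](c3ccccc3)[C:2]2([F:9])[F:1])cc1`. It contains a three-membered ring. The ring atoms are C2, C3 and C6, and C6-C3 is the double bond of the ring. In the product, C2 has four single bonds: to F9, to F1, to C3 and to C6. In the carbene, it has two. C6 has three bonded neighbours in the product: C2, C3 and the fluorinated ring. C3 also has three: C2, C6 and the phenyl ring. In the alkyne, each of these two carbons has two neighbours. Every atom of the two reactants stands in the one product. The geometries come from B3LYP-D3(BJ)/def2-SVP and stay the same at both levels; the comparison is of electronic energies in the gas phase; by reaction energy is meant the difference between the separate, relaxed molecules of the two sides. This step's reaction energy reads -57.7 kcal/mol at B3LYP-D3(BJ)/def2-SVP and -52.0 kcal/mol at ωB97M-V/def2-TZVP; that is a shift of +5.7 kcal/mol. Among the 239 steps counted for this class, the shift has its median at +6.1 kcal/mol; +5.0 kcal/mol to +7.3 kcal/mol holds eight of ten; among those counted, this step lies inside that span. With a further step of this class in hand, the reaction energy at ωB97M-V/def2-TZVP is estimated as the one at B3LYP-D3(BJ)/def2-SVP plus 6.1 kcal/mol, with a margin of 1.2 kcal/mol (how far the span above reaches from its median); that margin is on the change of level alone. Worked on this step, -57.7 kcal/mol plus 6.1 kcal/mol makes -51.6 kcal/mol; the value computed at ωB97M-V/def2-TZVP is -52.0 kcal/mol; the difference, 0.4 kcal/mol, is inside the margin.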